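`Cn1cc(Cl)[n:1][c:6]1[N:5]=[N+:4]=[N-:3]>>Cn1cc(Cl)[n:1]2[c:6]1[n:5][n:4][n:3]2`

`Cn1cc(OC(F)(F)F)[n:1][c:6]1[N:5]=[N+:4]=[N-:3]>>Cn1cc(OC(F)(F)F)[n:1]2[c:6]1[n:5][n:4][n:3]2`

The pair shown is made of two reactions of a single class: each time, from left to right as drawn, an azide-tetrazole ring closure.

Both reactions share one frame: a five-membered ring of three carbons and two nitrogens, with a methyl group on one ring nitrogen. On the left-hand side of each reaction, ring carbon C6 carries an open azide chain, attached through N5 and running on to N4 and N3, and N1 is the ring nitrogen bonded to C6. N4 carries a formal plus charge and N3 a formal minus charge. On the right-hand side of each, the open chain is gone and a further five-membered ring stands in its place, made of N1, N3, N4, N5 and C6, so four nitrogens and one carbon, sharing N1 and C6 with the original ring. The formal charges are gone from the drawing. The one new bond is N1-N3, which forms between the end of the chain and the ring nitrogen. The drawing parts no pair of atoms: every atom keeps its neighbours from the left-hand side. The members differ in one group: the chloro member has a chlorine atom where the trifluoromethoxy member has a trifluoromethoxy group, attached through its oxygen. On both sides that group stands on the ring carbon bonded to N1, next to an atom whose bonds change.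

Neither the kind of energy nor the medium changes: each number is an electronic reaction energy in the gas phase; for both members the reaction energy is taken between the reactant and the product, each at its lowest located minimum, right-hand side less left-hand side; the same structures, those optimised at B3LYP-D3(BJ)/def2-SVP, are used at both levels; which member has the lower, that is the more negative, reaction energy is said only for differences above 1.0 kcal/mol.

For the reaction energy at B3LYP/def2-SVP the calculation returns 16.2 kcal/mol for the chloro member and 18.4 kcal/mol for the trifluoromethoxy member: a difference of 2.2 kcal/mol, and the chloro member lies lower.

The chloro member's reaction energy at B3LYP-D3(BJ)/def2-SVP amounts to 15.2 kcal/mol, the trifluoromethoxy member's to 17.4 kcal/mol, so that the chloro member lies 2.2 kcal/mol lower.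

The trifluoromethoxy member's reaction energy less the chloro member's equals the energy of an exchange on paper, in which the trifluoromethoxy member's reaction runs forwards and the chloro member's backwards.

On going from B3LYP/def2-SVP to B3LYP-D3(BJ)/def2-SVP the reaction energy of the chloro member shifts by -1.0 kcal/mol, the one of the trifluoromethoxy member by -1.0 kcal/mol: the difference stays at +2.2 kcal/mol, the same to the tenth.

The count for this class covers 447 pairs built from 391 reactions: a reaction energy shifts by 0.7 kcal/mol in the median, a difference by 0.1 kcal/mol (sizes only); eight in ten differences change by 0.1 kcal/mol at most; for the 166 pairs that can be ranked at B3LYP/def2-SVP, the ranking at B3LYP-D3(BJ)/def2-SVP is the same in 159, reversed in none and too close to call in 7; this pair was itself counted for the class.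

Given a further pair from this class, take the difference at B3LYP-D3(BJ)/def2-SVP to be its value at B3LYP/def2-SVP: within 0.1 kcal/mol of that value eight times out of ten; of the 166 ranked pairs the ranking survives in 159; one reaction energy alone shifts by 0.7 kcal/mol in the median, at least double the 0.1 kcal/mol of a difference; what is measured is the change of level, not the error of either level.

The rule holds exactly here: the difference is the same to the tenth at both settings; the ranking is the same both times: the chloro member lies lower at B3LYP/def2-SVP and at B3LYP-D3(BJ)/def2-SVP.

How often such an estimate holds was counted on some computed cases of the class; for further cases it may hold less often.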